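What a forecaster could see here was the drawing of the two molecules, the list of bonds that change, the level and the medium; what it could not see was any number of the calculation. Here partner A is `C/[N:3]=[N+:7](\C)[N-:8]C`, which bears N3, N7 and N8, and partner B is `C[C:5]#[C:9]C`, which bears C5 and C9. In partner A, N3 is joined to N7 by a double bond, N7 bears the formal positive charge and N8 the formal negative one, and each of the three nitrogens carries a methyl group. In partner B, C5 and C9 share a triple bond and each bears a methyl group. Two new bonds form, N3-C5 and N8-C9, and they close a ring of five atoms, in which C5-C9 is drawn as a double bond and N3-N7 as a single bond.

The forecaster reasoned that partner B would offer no low-lying acceptor orbital. It judged that this should decide the height of the barrier. The symmetry of partner B should leave no strong bias between its two ends. The forecaster expected the two new bonds to form nearly in step. Both should be long at the transition state. The forecaster mistook N8 for the more nucleophilic end of partner A, whose two ends are in fact equivalent by resonance. On that mistaken premise it expected N8-C9 to be the shorter partial bond and N3-C5 to trail by a small margin. It reasoned that the step should be strongly exothermic, since a triple bond and the dipole give way to two new sigma bonds and a ring. It concluded that the transition state should stand early on the path.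

The optimised saddle point is the place to begin, with its two forming bonds. Its geometry has an N3-C5 distance of 2.17 Å at the transition state. The forecast of 2.28 Å for N3-C5 came out 0.11 Å too long, which counts as a hit. The other forming bond has an N8-C9 distance of 2.17 Å. The forecast of 2.18 Å for N8-C9 came out 0.01 Å too long, which counts as a hit. The finished ring has an N3-C5 distance of 1.43 Å at the product end of the path and an N8-C9 distance of 1.43 Å.

For the electronic side of the structure, the charges are IAO charges and the bond orders are of Wiberg's kind, in the IAO basis, at B3LYP-D3(BJ)/def2-SVP. The two forming bonds carry an N3-C5 bond order of 0.32 at the transition state and an N8-C9 bond order of 0.32. Within the two partners the saddle point shows an N3-N7 bond order of 1.30, an N7-N8 bond order of 1.30 and a C5-C9 bond order of 2.41. On average the two forming bonds stand at 31% of their change in bond order. The blind forecast that the transition state would be early holds: the transition state is early. Along the path the bonds change in one stage.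

What remains is the energy of the step. The level is ωB97M-V/def2-TZVP//B3LYP-D3(BJ)/def2-SVP in the gas phase and the energies are given in electronic energy, unless something else is named; a barrier is counted from the separated molecules. The ring closure carries a reaction energy of -52.1 kcal/mol in electronic energy between the separate, relaxed molecules of the two sides at ωB97M-V/def2-TZVP//B3LYP-D3(BJ)/def2-SVP in the gas phase. The surrounding medium deserves a word before the height of the barrier is taken up. Going from the gas phase to the SMD (solvation model based on density) continuum model of acetonitrile at B3LYP-D3(BJ)/def2-SVP, in electronic energy, moves the barrier, counted from the separated molecules, by 0.4 kcal/mol, which counts as about the same. Likewise, going from the gas phase to the SMD (solvation model based on density) continuum model of toluene at B3LYP-D3(BJ)/def2-SVP, in electronic energy, moves the barrier, counted from the separated molecules, by 0.5 kcal/mol, which counts as about the same. The height itself is the last question, and it is worth reading across several methods on the same structures. On the geometries optimised at B3LYP-D3(BJ)/def2-SVP, the saddle point's and those of the minima on both sides, the barrier in electronic energy above the separated molecules in the gas phase comes to 25.4 kcal/mol at B3LYP-D3(BJ)/def2-SVP, 33.6 kcal/mol at B3LYP/6-31G(d), 30.3 kcal/mol at ωB97X-D/6-311+G(d,p), 28.9 kcal/mol at ωB97X-D/def2-SVP and 30.0 kcal/mol at ωB97M-V/def2-TZVP. The blind forecast of 21.0 kcal/mol for the barrier in electronic energy above the separated molecules at ωB97M-V/def2-TZVP//B3LYP-D3(BJ)/def2-SVP in the gas phase came out 9.0 kcal/mol too low.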